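`CC[C@@:2]1(c2ccccc2OC)[CH2:9][C:3](=O)[O:7]1>>CC[C:2](c1ccccc1OC)=[O:7].O=[C:3]=[CH2:9]`

`CC[C@@:2]1(c2c(F)c(F)c(F)c(F)c2F)[CH2:9][C:3](=O)[O:7]1>>CC[C:2](c1c(F)c(F)c(F)c(F)c1F)=[O:7].O=[C:3]=[CH2:9]`

The two reactions shown share their class: either one, taken from left to right as drawn, is a [2+2] cycloreversion of a beta-lactone to a ketene and a carbonyl compound.

The single change between the two structures lies in the group on C2: the 2-methoxyphenyl member has a benzene ring with a methoxy group on the ring position adjacent to the carbon bonded to C2, and the pentafluorophenyl member has a benzene ring with a fluorine atom on each of the five remaining ring carbons. On the left-hand side of each reaction stands one molecule, with a four-membered ring of C2, C9, C3 and O7. Besides its two ring bonds, C2 bears an ethyl group and the changed group; C9 is a methylene carbon; C3 bears a carbonyl oxygen outside the ring. On the right-hand side stand two molecules: a ketone, in which C2 is doubly bonded to O7, and ketene, in which C3 is doubly bonded to C9 and to its oxygen. In both reactions C9-C2 breaks and O7-C3 breaks, and the ring is gone. No pair of atoms is bonded on the right-hand side that is unbonded on the left-hand side; C2-O7 rises to a double bond and C9-C3 rises to a double bond. The changed group sits directly on C2, an atom whose bonds change, on each side: on a ring carbon of the lactone, then on the carbonyl carbon of the ketone. Ketene bears neither member's group and is the identical molecule in both reactions.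

Lower means further towards the negative; at 1.0 kcal/mol or less apart, two reaction energies are too close to call; the reaction energies compared are electronic ones, from the single level B3LYP-D3(BJ)/def2-SVP; right-hand side less left-hand side, taken between the separate, relaxed molecules of the two sides: that is either member's reaction energy; the structures of reactants and products were optimised once, in the gas phase, and both media use them.

For the reaction energy in the gas phase the calculation returns 28.5 kcal/mol for the 2-methoxyphenyl member and 28.8 kcal/mol for the pentafluorophenyl member, 0.3 kcal/mol from each other: no lower member is named.

The 2-methoxyphenyl member's reaction energy in a conductor-like polarizable continuum model of acetonitrile amounts to 28.1 kcal/mol, the pentafluorophenyl member's to 29.4 kcal/mol; the difference comes to 1.3 kcal/mol, and the lower value belongs to the 2-methoxyphenyl member.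

Run the pentafluorophenyl member's reaction forwards and the 2-methoxyphenyl member's backwards, on paper: the energy of that exchange is the pentafluorophenyl member's reaction energy less the 2-methoxyphenyl member's.

On going from the gas phase to the conductor-like model of acetonitrile the reaction energy of the 2-methoxyphenyl member shifts by -0.4 kcal/mol, the one of the pentafluorophenyl member by +0.6 kcal/mol; the difference was +0.3 kcal/mol and becomes +1.3 kcal/mol: a change of 1.0 kcal/mol.

For 170 counted pairs from 138 reactions of the class, one reaction energy shifts by 0.4 kcal/mol and a pair's difference by 0.5 kcal/mol (median sizes); in eight pairs out of ten the difference changes by 1.0 kcal/mol at most; ranking is possible in the gas phase for 136 pairs: in the conductor-like model of acetonitrile the ranking comes out the same in 129, opposite in none, too close to call in 7; the pairs counted for the class include this pair.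

On a further pair from this class, the difference in the gas phase is kept as the estimate in the conductor-like model of acetonitrile, with 1.0 kcal/mol either way covering eight cases out of ten; in 129 of the 136 ranked pairs the lower member stays the same; in this class one reaction energy alone shifts no more than a difference changes: 0.4 kcal/mol against 0.5 kcal/mol in the median; whether the continuum model is right in itself, these counts do not say.

Carried over unchanged, this pair's difference would be off by 1.0 kcal/mol, within the 1.0 kcal/mol allowed; the call is too close in the gas phase; in the conductor-like model of acetonitrile the lower reaction energy belongs to the 2-methoxyphenyl member.

How often such an estimate holds was counted on some computed cases of the class; for further cases it may hold less often.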